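`C[SiH:2](C)[C:7](c1ccc(Cl)cc1)=[O:9]`

At the reacting centre of the left-hand molecule stands a carbonyl group, C7 double-bonded to O9. The carbonyl carbon C7 also bears a silicon atom, Si2, and a phenyl ring with a chlorine para to C7. Si2 carries two methyl groups and one hydrogen. The step as drawn is `C[SiH:2](C)[C:7](c1ccc(Cl)cc1)=[O:9]>>C[SiH:2](C)[O:9][C:7]c1ccc(Cl)cc1`. The step drawn here, read from left to right, is a 1,2-shift of silicon from carbon to oxygen in an acylsilane. The left-hand molecule, `C[SiH:2](C)[C:7](=[O:9])c1ccc(Cl)cc1`, is that acylsilane, neutral, with no formal charge on any atom. The right-hand molecule, `C[SiH:2](C)[O:9][C:7]c1ccc(Cl)cc1`, is an isomer of it: the same atoms, connected differently. Counting the double bond as two, C7 has four bonds on the left. On the right, C7 has two bonds and no hydrogen: as drawn, an uncharged carbene carbon. O9 on the right is an ether-type oxygen, single-bonded to Si2 and to C7, and this gives the product a silicon-oxygen-carbon link. On the product side one bond is new: Si2-O9 forms. One bond of the reactant is gone: Si2-C7 breaks. C7-O9 drops to a single bond. The geometries, the harmonic frequencies and the energies all come from one level, B3LYP-D3(BJ)/def2-SVP in the gas phase; in this class one molecule becomes another; both reaction energies are differences between the reactant and the product, each at its lowest located minimum, product side less reactant side. The correction of this step is -0.7 kcal/mol: its reaction energy is 30.3 kcal/mol in electronic energy and 29.6 kcal/mol with zero-point energy. Every vibration keeps some energy even at absolute zero, its zero-point energy; the number of molecules stays the same, so no free motion is traded for vibration: the correction comes from vibrations that have grown stiffer or softer. Class aside, over 14,077 computed steps in which one molecule becomes another, none larger than 26 non-hydrogen atoms, the median of the corrections is 0.0 kcal/mol and four in five fall between -0.9 kcal/mol and +1.8 kcal/mol; without a class to go by, the estimate is the electronic reaction energy itself, give or take 1.8 kcal/mol. In this class by itself 105 steps are counted: a median correction of -0.7 kcal/mol, with four in five from -0.9 kcal/mol to -0.3 kcal/mol; the step told here stands inside that range. The finer rule puts the reaction energy with zero-point energy of a further step of the class at its electronic reaction energy less 0.7 kcal/mol, margin 0.4 kcal/mol, as far as that range reaches from the median; what the margin covers is the correction's spread, not the error of a reaction energy. This step by the coarser rule: 30.3 kcal/mol unchanged, against 29.6 kcal/mol from the calculation, a gap of 0.7 kcal/mol, inside that rule's margin of 1.8 kcal/mol. The class's rule on this step: 30.3 kcal/mol less 0.7 kcal/mol gives 29.6 kcal/mol, which is the computed value to the tenth; here the class's rule comes nearer.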